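Start with what sits on the reacting atoms. In `CC[C:4]#[N+:9][CH2-:1]` the chain runs C1, N9, C4: C1 is an unsubstituted methylene end with the formal negative charge, N9 carries the formal positive charge, and C4 is triple-bonded to N9 and bears the ethyl group. In `C[C:3]#[C:7]c1cccc(C#N)c1` the triple bond joins C3 and C7: C3 bears a methyl group, and C7 bears a benzene ring with a cyano group at its meta position.

Which atoms can pair up? Each end of the first molecule can reach either carbon of the triple bond, and that gives a fork. Path 1 is drawn as `CC[C:4]#[N+:9][CH2-:1].C[C:3]#[C:7]c1cccc(C#N)c1>>CC[C:4]1=[N:9][CH2:1][C:7](c2cccc(C#N)c2)=[C:3]1C`. Here C4-C3 forms and C1-C7 forms. Path 2 is drawn as `CC[C:4]#[N+:9][CH2-:1].C[C:3]#[C:7]c1cccc(C#N)c1>>CC[C:4]1=[N:9][CH2:1][C:3](C)=[C:7]1c1cccc(C#N)c1`. Here C4-C7 forms and C1-C3 forms. Each product is a five-membered ring holding one nitrogen. The two differ in where the substituents land. In the product of path 1 the ring with the cyano group stands on C7, next to the methylene C1, and the methyl group on C3 stands next to C4. In the product of path 2 that ring stands on C7 next to C4 with its ethyl group, and the methyl group on C3 stands next to C1.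

Which pairing should have the lower barrier? The forecaster reasoned that the occupied frontier orbital of the dipole would meet the empty orbital of the triple bond. The forecaster thought that C4 would carry the larger coefficient in that occupied orbital, and it reasoned that the ring with its cyano group would pull the empty orbital toward C3. The forecaster judged that matching these two large coefficients would pair C4 with C3 and C1 with C7. It reasoned that the ring in path 2 would have to sit beside the ethyl chain. The forecaster expected that path 1 would have the lower barrier.

The level is ωB97M-V/def2-TZVP//B3LYP-D3(BJ)/def2-SVP in the gas phase, the energies are given in electronic energy and a barrier is counted from the separated molecules, unless something else is named. The blind forecast that path 1 would have the lower barrier does not hold: the barrier in electronic energy above the separated molecules at ωB97M-V/def2-TZVP//B3LYP-D3(BJ)/def2-SVP in the gas phase on path 1, 8.2 kcal/mol, and that on path 2, 8.1 kcal/mol, are about the same.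

How wide is the gap between the two? The barrier in electronic energy above the separated molecules at ωB97M-V/def2-TZVP//B3LYP-D3(BJ)/def2-SVP in the gas phase of path 2 and that of path 1 lie 0.1 kcal/mol apart, which counts as about the same. Path 2 and path 1 lie too close to name a winner.

What do the two saddle points look like? By bond order is meant the Wiberg bond order in the IAO basis, by charge the IAO charge, at B3LYP-D3(BJ)/def2-SVP. In the optimised structure of path 1, C1-C7 at the transition state of path 1, 2.63 Å, is longer than C4-C3, 2.33 Å. The optimised structure of path 2 has C4-C7 at 2.49 Å and C1-C3 at 2.46 Å at the transition state of path 2. As for the position along each path, the transition state is early in both paths.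

Where does the charge sit at these saddle points? Starting from the methylene end, the charge on C1 at the transition state of path 1, -0.23 e, is more positive than that at the transition state of path 2, -0.27 e. The ethyl-bearing carbon shows 0.05 e on C4 at the transition state of path 1, and the same atom shows 0.07 e on C4 at the transition state of path 2. On path 1 the carbons of the former triple bond show -0.03 e on C3 at the transition state of path 1 and -0.11 e on C7. On path 2 those two carbons show -0.05 e on C3 at the transition state of path 2 and -0.10 e on C7.

What of the two products themselves? The reaction energy in electronic energy between the separate, relaxed molecules of the two sides at ωB97M-V/def2-TZVP//B3LYP-D3(BJ)/def2-SVP in the gas phase on path 1, -95.0 kcal/mol, and that on path 2, -94.9 kcal/mol, are about the same.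

What of the barriers from the method that optimised the geometries? The barrier in electronic energy above the separated molecules at B3LYP-D3(BJ)/def2-SVP in the gas phase on path 1, 4.9 kcal/mol, and that on path 2, 5.0 kcal/mol, are about the same.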